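Question: for the addition of the silyl azide `C[Si](C)(C)[N:3]=[N+:1]=[N-:8]` to the methoxy alkyne `[CH:6]#[C:2]OC`, follow the changing bonds along the computed path and say where the transition state lies and what the barrier is.

Answer. The bonds to be made are N3-C6 and N8-C2. With atom labels the reaction is `C[Si](C)(C)[N:3]=[N+:1]=[N-:8].CO[C:2]#[CH:6]>>CO[c:2]1[n:8][n:1][n:3]([Si](C)(C)C)[cH:6]1`. N3 is the azide nitrogen that carries the trimethylsilyl group, N1 is the central nitrogen with the formal positive charge, and N8 is the terminal nitrogen with the formal negative charge. In the alkyne, C2 bears the methoxy group and C6 bears the hydrogen atom. The silylated nitrogen is joined to the unsubstituted carbon, and the terminal nitrogen to the carbon with the methoxy group. No bond of either drawn partner is cut outright. The product `CO[c:2]1[cH:6][n:3]([Si](C)(C)C)[n:1][n:8]1` contains a ring of five atoms made up of N3, N1, N8, C2 and C6, with the silyl group still on N3 and the methoxy group still on C2. At the transition state the reacting atoms likewise form a ring of five atoms.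

Three things are open. Where on the path does the transition state lie? How far has each of the two new bonds come there? How high is the barrier?

Two conventions are needed to read what comes next. For the bonds, by bond order is meant the Wiberg bond order in the IAO basis. For the energies, barriers are counted from the complex of the two partners; unless something else is named they are given in electronic energy, in the gas phase, at B3LYP-D3(BJ)/def2-SVP.

The path is followed from the reactant end, and the thing to look at is the pair of gaps between the azide ends and the alkyne carbons. In the calculation, 25% into the stretch of the path in which the bonds change, the electronic energy at B3LYP-D3(BJ)/def2-SVP in the gas phase stands at 24.5 kcal/mol above the complex of the two partners; N3-C6 is 2.20 Å long (bond order 0.25), N8-C2 is 2.31 Å long (0.23).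

Next comes the position of the saddle point itself. On the computed path, the transition state comes at 29% of the stretch of the path in which the bonds change. By the measure of the bonds, judged by how far the bond changes have come, the transition state is early. As for the two new bonds against each other, at the transition state, N3-C6 and N8-C2 are about equally far along. Regarding the course of the whole path, the path has a single stage.

Now the height. The path's own top gives a barrier in electronic energy above the complex of the two partners at B3LYP-D3(BJ)/def2-SVP in the gas phase that comes to 24.8 kcal/mol. A single-point energy on the same geometries yields a barrier in electronic energy above the complex of the two partners at ωB97M-V/def2-TZVP//B3LYP-D3(BJ)/def2-SVP in the gas phase that comes to 28.5 kcal/mol.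

Beyond the top, each new bond has a midpoint of its own that can be located. For the bond at the silylated nitrogen, N3-C6 reaches half of its change at 50% of the stretch of the path in which the bonds change. For the bond at the terminal nitrogen, N8-C2 reaches half of its change at 55% of that stretch.

What remains is the product end, where the five-membered ring is closed and the same two contacts can be read as ring bonds. There, 100% into the stretch of the path in which the bonds change, the electronic energy at B3LYP-D3(BJ)/def2-SVP in the gas phase stands at 55.4 kcal/mol below the complex of the two partners; N3-C6 is 1.44 Å long (bond order 1.20), N8-C2 is 1.42 Å long (1.24).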